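`c1ccc([CH:2]=[N+:4]=[N-:7])cc1.FC(F)(F)[C:5]#[CH:9]>>FC(F)(F)[C:5]1=[CH:9][N:7]=[N:4][C@@H:2]1c1ccccc1`

`COc1ccc([CH:2]=[N+:4]=[N-:7])cc1.FC(F)(F)[C:5]#[CH:9]>>COc1ccc([C@H:2]2[N:4]=[N:7][CH:9]=[C:5]2C(F)(F)F)cc1`

As drawn, from left to right, either reaction is a 1,3-dipolar cycloaddition of a diazo compound to an alkyne.

In both the phenyl member and the 4-methoxyphenyl member the alkyne partner is the same molecule: a terminal alkyne whose C5 bears a trifluoromethyl group and whose C9 bears a hydrogen, with C5-C9 drawn as a triple bond. The diazo unit is also common to both. Its carbon C2 carries one hydrogen and an aryl group and is doubly bonded to the central nitrogen N4, which has a formal positive charge; N4 is doubly bonded to the terminal nitrogen N7, which has a formal negative charge. Two bonds form in each reaction: C2-C5 joins the diazo carbon to the alkyne carbon bearing the trifluoromethyl group, and N7-C9 joins the terminal nitrogen to the alkyne carbon bearing hydrogen. No bond breaks as drawn. C2-N4 drops to a single bond, and C5-C9 becomes a double bond. The one group that is changed stands on C2, an atom that gains a bond: a plain phenyl ring in the phenyl member, a phenyl ring with a methoxy group in the 4-methoxyphenyl member. That methoxy group sits on the ring carbon opposite the one attached to C2, further off from the reacting atoms. Each product is a five-membered ring of C2, N4, N7, C9 and C5, with a nitrogen-nitrogen double bond; C2 keeps its hydrogen and its aryl group, and C5 keeps the trifluoromethyl group.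

The barriers are given at B3LYP-D3(BJ)/def2-SVP, in the gas phase, all of them; for either member a barrier is the height above the separated molecules; one set of geometries, from B3LYP-D3(BJ)/def2-SVP, serves both kinds of energy, and the harmonic frequencies come from there too; gaps of 1.0 kcal/mol or less are left uncalled; a zero-point-corrected energy holds the electronic energy and the zero-point energy of the harmonic vibrations.

The phenyl member's barrier stands at 6.4 kcal/mol and the 4-methoxyphenyl member's at 5.4 kcal/mol in electronic energy; at 1.0 kcal/mol apart the two are too close to call.

The phenyl member comes to a barrier of 7.3 kcal/mol in the zero-point-corrected energy, the 4-methoxyphenyl member to one of 6.2 kcal/mol: the 4-methoxyphenyl member has the lower barrier, by 1.1 kcal/mol.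

With the change of the kind of energy the phenyl member's barrier moves by +0.9 kcal/mol and the 4-methoxyphenyl member's by +0.8 kcal/mol; taken as the 4-methoxyphenyl member's barrier less the phenyl member's, the gap is -1.0 kcal/mol in electronic energy and -1.1 kcal/mol in the zero-point-corrected energy, a move of 0.1 kcal/mol.

With 327 pairs of 313 reactions of this class counted, by size, the median move is 1.1 kcal/mol for a barrier and 0.2 kcal/mol for a gap, and eight gaps of ten move by 0.3 kcal/mol or less; 226 of the pairs have a gap that is called in electronic energy: in the zero-point-corrected energy the order is kept in 219 of these, turned round in none and too close to call in 7; the count takes in this pair too.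

With a further pair of the class in view, carry the gap over from electronic energy to the zero-point-corrected energy unchanged and allow 0.3 kcal/mol, which covers eight cases of ten; a single barrier is another matter: its median move, 1.1 kcal/mol, is at least twice the gap's, 0.2 kcal/mol; none of these numbers says how accurate the harmonic treatment is.

The gap of this pair moves by 0.1 kcal/mol, which lies within the 0.3 kcal/mol that covers eight cases of ten; in electronic energy the two are too close to call; in the zero-point-corrected energy the 4-methoxyphenyl member has the lower barrier.

How often such an estimate holds was counted on some computed cases of the class; for further cases it may hold less often.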